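Look at the two molecules before anything else. In `C=[CH:5]C` the reacting carbon C5 is the inner carbon of the double bond: it carries a methyl group, a terminal methylene partner and the hydrogen H5. In `N[N:2](N)[CH:8]=O` the nitrogen N2 bears two amino groups and is bonded to the formyl carbon C8, which holds its own hydrogen and a double-bonded oxygen.

What has to happen to reach `C=[C:5](C)[CH:8]=O` and `N[NH:2]N`? Read it off the drawings. C5-H5 breaks and N2-C8 breaks. C5-C8 forms and H5-N2 forms. The formyl group and the hydrogen trade places, and the double bond of the alkene is drawn in the same position on both sides. How are the reacting atoms arranged at the saddle point? C5, H5, N2 and C8 form a ring of four atoms there.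

Now you need a convention for what comes next, and here it is: energies are given in electronic energy at B3LYP-D3(BJ)/def2-SVP in the gas phase, unless something else is named, and a barrier is counted from the separated molecules. The saddle point and the minima on both sides were optimised at that level, and every other level named below is a single point on those geometries.

How high is the climb at the geometry's own level? For this exchange the calculation finds a 64.8 kcal/mol barrier in electronic energy above the separated molecules at B3LYP-D3(BJ)/def2-SVP in the gas phase. And where do the products lie? The same level yields a 15.8 kcal/mol reaction energy in electronic energy between the separate, relaxed molecules of the two sides at B3LYP-D3(BJ)/def2-SVP in the gas phase.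

What does the nearest relative among the other levels give? You then get a 70.7 kcal/mol barrier in electronic energy above the separated molecules at B3LYP/def2-SVP//B3LYP-D3(BJ)/def2-SVP in the gas phase. Stated as a shift, at B3LYP-D3(BJ)/def2-SVP, in electronic energy, the D3(BJ) dispersion term lowers the barrier, counted from the separated molecules, by 5.9 kcal/mol. The products then come with a 16.0 kcal/mol reaction energy in electronic energy between the separate, relaxed molecules of the two sides at B3LYP/def2-SVP//B3LYP-D3(BJ)/def2-SVP in the gas phase.

Which number does the next level in line give? On these structures it is a 69.5 kcal/mol barrier in electronic energy above the separated molecules at M06-2X/def2-TZVP//B3LYP-D3(BJ)/def2-SVP in the gas phase. Against the geometry's own level, in electronic energy in the gas phase, the change from B3LYP-D3(BJ)/def2-SVP to M06-2X/def2-TZVP//B3LYP-D3(BJ)/def2-SVP raises the barrier, counted from the separated molecules, by 4.7 kcal/mol. For the two sides of the equation this level has a 12.9 kcal/mol reaction energy in electronic energy between the separate, relaxed molecules of the two sides at M06-2X/def2-TZVP//B3LYP-D3(BJ)/def2-SVP in the gas phase.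

One level remains, so ask the same three things of it. The saddle point comes out with a 69.4 kcal/mol barrier in electronic energy above the separated molecules at ωB97M-V/def2-TZVP//B3LYP-D3(BJ)/def2-SVP in the gas phase. The products stand at a 12.3 kcal/mol reaction energy in electronic energy between the separate, relaxed molecules of the two sides at ωB97M-V/def2-TZVP//B3LYP-D3(BJ)/def2-SVP in the gas phase. As for the shift, in electronic energy in the gas phase, the change from B3LYP-D3(BJ)/def2-SVP to ωB97M-V/def2-TZVP//B3LYP-D3(BJ)/def2-SVP raises the barrier, counted from the separated molecules, by 4.6 kcal/mol.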